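`C=[C:9](C)[NH2:6].N/[CH:7]=[CH:8]\O`

How does this step join its two molecules, and which bonds change on the way?

Begin with the groups on the reacting atoms: C9 carries the amino nitrogen N6 and a methyl group and is double-bonded to a methylene end, C7 carries an amino group and one hydrogen, and C8 carries a hydroxyl group and one hydrogen. The reaction as drawn is `C=[C:9](C)[NH2:6].N/[CH:7]=[CH:8]\O>>C=[C:9](C)[C@@H:7](N)[C@@H:8](O)[NH2:6]`.

In this step, as in every member of its class, a carbon-carbon bond forms, a carbon-nitrogen bond forms, a carbon-nitrogen bond breaks and a carbon-carbon double bond becomes a single bond; the members are steps that start from two molecules, all from a public data set and recomputed here. For the class it counts which bonds change and which of them share an atom, nothing else in the molecules; no member has more than 10 non-hydrogen atoms.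

One molecule, `C=[C:9](C)[NH2:6]`, is an enamine, with N6 as an amino group on the inner alkene carbon C9. The other, `N/[CH:7]=[CH:8]\O`, has its carbon-carbon double bond between C7 and C8, and each end of that bond bears one heteroatom. In the step, C9-C7 forms and joins the two molecules. N6-C8 forms as a further link between them. C9-N6 breaks, and C8-C7 drops to a single bond. At the saddle point C9, C7, C8 and N6 form a ring of four atoms. The product, `C=[C:9](C)[C@@H:7](N)[C@@H:8](O)[NH2:6]`, is one open chain in which C9 bears C7 where N6 stood, and C8 bears N6 beside its hydroxyl group. C7 and C8 are now stereocentres, each with the configuration as drawn.

One level throughout, B3LYP-D3(BJ)/def2-SVP, geometries and harmonic frequencies included; 298.15 K, ideal gases at 1 atm each; in this class two molecules meet at the saddle point; each barrier is taken from the separated molecules. From electronic to Gibbs free energy a barrier adds three changes: zero-point energy, thermal enthalpy, and entropy times minus the temperature. This step's barrier: 47.7 kcal/mol in electronic energy, 61.2 kcal/mol in free energy; the correction is +13.5 kcal/mol. +14.4 kcal/mol is the entropy term by itself: where two molecules moved and turned freely, one unit does so at the saddle point, and the rest has become vibration. In the 210 steps counted for this class the median correction is +14.1 kcal/mol, four in five from +12.6 kcal/mol to +15.5 kcal/mol; this step's correction lies inside that range. A margin of 1.5 kcal/mol around the electronic barrier plus 14.1 kcal/mol took in at least four in five of these steps: keep it for a further step. Here: 47.7 kcal/mol plus 14.1 kcal/mol makes 61.8 kcal/mol, against 61.2 kcal/mol computed: 0.6 kcal/mol apart, inside the margin.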